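The forecaster in this case saw the structures, the bonds that change, the level of theory and the medium, and it saw no number of the calculation. What follows keeps apart what can be read from the drawing, what the forecaster made of it, and what the calculation returned.

The reaction as drawn is `C[C:8](=[CH2:3])[C:5](F)=[CH2:7].C1COC(C[CH:1]=[O:9])O1>>C[C:8]1=[C:5](F)[CH2:7][C@@H:1](CC2OCCO2)[O:9][CH2:3]1`. The step drawn here, read from left to right, is a hetero-Diels-Alder reaction of a diene with a heterodienophile. Partner A is `[CH2:3]=[C:8](C)[C:5](=[CH2:7])F`, which bears C3, C5, C7 and C8, and partner B is `[O:9]=[CH:1]CC1OCCO1`, which bears C1 and O9. C5 carries the fluorine and C8 carries the methyl group, and these two carbons link the methylene ends C7 and C3 into a chain of four carbons. C1 is the aldehyde carbon, doubly bonded to O9, and its side chain ends in a five-membered ring with two oxygen atoms. In the product C7-C1 and C3-O9 are new bonds, and a six-membered ring closes through C8, C5, C7, C1, O9 and C3. C5-C8 rises to a double bond. C7-C5 drops to a single bond, C8-C3 drops to a single bond and C1-O9 drops to a single bond.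

The forecaster reasoned that the step would run on the orbital match alone, since no catalyst or solvent was present. It judged the diene moderately electron-rich and the aldehyde a weak partner for it. It reasoned from that match toward a figure for the barrier. The forecaster thought that the methyl group and the fluorine would both donate into the diene. It argued that the fluorine would raise the electron density at C7, and that C7 would bond to the electrophilic carbon C1. The oxygen O9 was thought to be the less willing partner. The forecaster expected C7-C1 to be the more advanced contact and fairly short, while it expected C3-O9 to remain noticeably longer. It pictured the ring partly closed on balance, and it concluded that the transition state would be central on the path.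

The calculation locates a saddle point with a single imaginary frequency of 555i cm-1. Along the path the bonds change in one stage. Of the two contacts in that structure, the carbon-carbon one shows a C7-C1 distance of 2.01 Å at the transition state. The forecast of 2.05 Å for C7-C1 turned out 0.04 Å too long, which counts as a hit. The carbon-oxygen contact of the same structure shows a C3-O9 distance of 2.06 Å. The forecast of 2.28 Å for C3-O9 turned out 0.22 Å too long. The finished ring carries a C7-C1 distance of 1.53 Å at the product end of the path and a C3-O9 distance of 1.41 Å.

The charges are IAO charges and the bond orders are of Wiberg's kind, in the IAO basis, at B3LYP-D3(BJ)/def2-SVP. How far have the bonds come at the saddle point? The two forming bonds carry a bond order of 0.50 for C7-C1 at the transition state and a bond order of 0.34 for C3-O9. C7-C1 stands at 50% of its change in bond order, and C3-O9 stands at 34% of its change in bond order. On average the two forming bonds stand at 42% of their change in bond order, and the structure has a synchronicity of 0.81 at the transition state. As for the motion across the saddle point, of the stretching of the two forming bonds in the imaginary mode, C7-C1 makes up 68%. Within the chain of four carbons the structure shows a bond order of 1.34 for C5-C8 at the transition state, a bond order of 1.37 for C7-C5 and a bond order of 1.47 for C8-C3. The carbonyl group stands at a bond order of 1.42 for C1-O9. The blind forecast that the transition state would be central holds: the transition state is central.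

The charges can be read atom by atom. The carbonyl carbon shows 0.27 e on C1 at the reactant end of the path and 0.16 e on C1 at the transition state. Its oxygen shows -0.38 e on O9 at the reactant end of the path and -0.47 e on O9 at the transition state. One methylene end shows -0.37 e on C7 at the reactant end of the path and -0.34 e on C7 at the transition state. The other shows -0.27 e on C3 at the reactant end of the path and -0.13 e on C3 at the transition state. On the orbital side, the gap from the HOMO of partner A to the LUMO of partner B at B3LYP-D3(BJ)/def2-SVP, 5.8 eV, and the gap from the HOMO of partner B to the LUMO of partner A at B3LYP-D3(BJ)/def2-SVP, 6.0 eV, are about the same.

Energies come last. The setting, unless another is named: electronic energy, ωB97M-V/def2-TZVP//B3LYP-D3(BJ)/def2-SVP, the gas phase, with a barrier measured from the separated molecules. The energy spent on reshaping each partner is a separate matter from the energy of their contact. The electronic distortion energy of partner B at B3LYP-D3(BJ)/def2-SVP in the gas phase, 16.6 kcal/mol, is smaller than that of partner A, 26.2 kcal/mol. Against that stands an electronic interaction energy of -25.9 kcal/mol between the two distorted partners at the transition state at B3LYP-D3(BJ)/def2-SVP in the gas phase. Over the whole step the calculation has a -27.9 kcal/mol reaction energy between the separate, relaxed molecules of the two sides, in electronic energy at ωB97M-V/def2-TZVP//B3LYP-D3(BJ)/def2-SVP in the gas phase. A first figure for the climb is a 16.8 kcal/mol barrier above the separated molecules, in electronic energy at B3LYP-D3(BJ)/def2-SVP in the gas phase. The figure that remains is a 24.1 kcal/mol barrier above the separated molecules, in electronic energy at ωB97M-V/def2-TZVP//B3LYP-D3(BJ)/def2-SVP in the gas phase. The blind forecast of 27.0 kcal/mol for the barrier in electronic energy above the separated molecules at ωB97M-V/def2-TZVP//B3LYP-D3(BJ)/def2-SVP in the gas phase turned out 2.9 kcal/mol too high.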